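Start with what sits at the reacting atoms of this step, and keep the drawing in front of you: `O=c1o[cH:8][c:2](-c2ccccc2)[cH:4][cH:3]1.C[C:7]#[CH:6]>>C[C:7]1=[CH:6][C@H:3]2C(=O)O[C@@H:8]1[C:2](c1ccccc1)=[CH:4]2`. The step drawn here, read from left to right, is a Diels-Alder reaction of a 2-pyrone with an alkyne. What do you have on the left? The pyrone `O=c1o[cH:8][c:2](-c2ccccc2)[cH:4][cH:3]1` is a ring of six atoms that holds a carbonyl carbon and, bonded to it, a ring oxygen. Which ring atoms take up the new bonds? They are C3 and C8. C3 carries one hydrogen and stands next to the carbonyl carbon. C8 also carries one hydrogen, and it is bonded to the ring oxygen. Next to C8 stands C2, which bears the phenyl group, and C4, with its one hydrogen, links C2 to C3. The other molecule is propyne, `C[C:7]#[CH:6]`. Its C6 is the terminal carbon and carries a hydrogen, while its C7 carries the methyl group.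

And on the right? You find one molecule, the bicyclic lactone `C[C:7]1=[CH:6][C@H:3]2C(=O)O[C@@H:8]1[C:2](c1ccccc1)=[CH:4]2`. Which bonds are new? C3-C6 forms, and C8-C7 forms, which puts the methyl-bearing carbon next to C8. Is any bond gone outright? No. C2-C8 drops to a single bond, C3-C4 drops to a single bond, C4-C2 rises to a double bond, and the C6-C7 triple bond drops to a double bond. C3 and C8 are now the bridgeheads, each with its hydrogen. Three bridges join them: C6 and C7, then C4 and C2, then the carbonyl carbon and the oxygen of the lactone.

Both levels are run on one set of geometries, from B3LYP-D3(BJ)/def2-SVP; all energies are electronic energies in the gas phase; a reaction energy is the difference between the separate, relaxed molecules of the two sides. The reaction energy of this step is -30.5 kcal/mol at B3LYP/def2-SVP, -38.3 kcal/mol at B3LYP-D3(BJ)/def2-SVP; the shift is -7.8 kcal/mol. Within the class, over 389 counted steps, the shift has a median of -9.0 kcal/mol, eight of ten from -10.6 kcal/mol to -7.8 kcal/mol; this step is among those counted and lies at the upper end of that span. Given a further step of the class, the class's rule gives its reaction energy at B3LYP-D3(BJ)/def2-SVP as the one at B3LYP/def2-SVP less 9.0 kcal/mol, allowing 1.6 kcal/mol, that span's farthest reach from its median; the margin is on the shift between the two levels alone, not on how accurate either level is. This step by the rule: -30.5 kcal/mol less 9.0 kcal/mol comes to -39.5 kcal/mol, where B3LYP-D3(BJ)/def2-SVP gives -38.3 kcal/mol; 1.2 kcal/mol apart, inside the margin.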